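Start with what sits on and next to the reacting atoms in `C=[C:6](O)[CH:7](C)[N:8]=[CH2:4]>>C[CH:7]=[N+:8]=[CH-:4].C=[CH:6]O`. C6 is the inner carbon of an enol: it carries a hydroxyl group and a double bond to a methylene end, and its third bond runs to C7. C7 carries a methyl group and one hydrogen, and it links C6 to N8. N8 has a double bond to C4, and C4 is the end carbon of an imine, with H4 as one of its two hydrogens. A class means here the same pattern of bonds that form, break or change their order, between the same elements; its members are steps of two public data sets, computed anew.

The step takes this one molecule apart into two. Two bonds break and one forms. C4-H4 breaks, and H4 leaves the imine carbon. C7-C6 breaks, which cuts the chain between the enol part and the nitrogen part. The new bond is C6-H4, and it puts H4 on the carbon that has parted from C7. C4 and C6 are three bonds apart in the reactant, through N8 and C7, so H4 ends up on a carbon at the far end of that chain from where it started. C7-N8 rises to a double bond. The hydroxyl group and the methylene end stay on C6, and the methyl group stays on C7.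

One product is an enol, vinyl alcohol, in which C6 bears the former H4 where C7 used to be. In the other product, N8 has double bonds to both C7 and C4 and carries a formal positive charge, while C4, left with one hydrogen, carries a formal negative charge.

Both barriers are electronic energies in the gas phase, counted from the minimum at the reactant end of the path, on geometries from B3LYP-D3(BJ)/def2-SVP. The barrier of this step: 70.5 kcal/mol at B3LYP/def2-SVP; 70.2 kcal/mol at B3LYP-D3(BJ)/def2-SVP; the move, -0.3 kcal/mol. The class's own record, 48 steps computed alike: a median move of -0.2 kcal/mol, eight of ten from -0.7 kcal/mol to +0.2 kcal/mol: this step lies inside that span. The class's median move, -0.2 kcal/mol, is small: what counts on a next step of this class computed alike is the allowance: the barrier at B3LYP/def2-SVP with the median added came within 0.5 kcal/mol of the barrier at B3LYP-D3(BJ)/def2-SVP in eight of ten or more of these steps. For this step the sum is 70.3 kcal/mol and the barrier at B3LYP-D3(BJ)/def2-SVP 70.2 kcal/mol: 0.1 kcal/mol apart, within the allowance; taken as it is, the barrier at B3LYP/def2-SVP misses that at B3LYP-D3(BJ)/def2-SVP by 0.3 kcal/mol; this step is one of the 48 steps counted.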